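Two bonds have to break and one has to form in `N[O:2][CH2:8][CH2:9][CH:1]=O>>[CH2:8]=[CH2:9].N[O:2][CH:1]=O`: C9-C1 breaks, C8-O2 breaks and C1-O2 forms. The steps of one class all share one pattern of changing bonds between the same elements; in this step a carbon-oxygen bond forms, a carbon-carbon bond breaks, a carbon-oxygen bond breaks and a carbon-carbon single bond becomes a double bond; the members are steps that start from one molecule, taken from two public data sets and computed anew. Of a structure only the changing bonds, and which of them have an atom in common, decide on membership; 10 non-hydrogen atoms is the largest member's size. The reactant `N[O:2][CH2:8][CH2:9][CH:1]=O` is one open-chain molecule, an aldehyde with three carbons in its chain. It holds six non-hydrogen atoms: three carbons, two oxygens and one nitrogen. C1 is the aldehyde carbon and bears a hydrogen and the carbonyl oxygen. C9, next to it, and C8, at the far end of the chain, are methylene groups, each with two hydrogens. C8 carries O2, which is bonded on its other side to an amino nitrogen with two hydrogens. O2, C8, C9 and C1 make up a run of four bonded atoms in that sequence, with no formal charge on any of them. At the saddle point the reacting atoms form a ring of four atoms. The products are two molecules: ethene `[CH2:8]=[CH2:9]`, in which C8-C9 rises to a double bond, and `N[O:2][CH:1]=O`, in which C1 bears O2 in place of C9. Barriers from the minimum at the reactant end of the path, in electronic energy, in the gas phase, on geometries optimised at B3LYP-D3(BJ)/def2-SVP. This step's barrier is 63.7 kcal/mol at M06-2X/def2-TZVP and 61.9 kcal/mol at ωB97M-V/def2-TZVP: it moves by -1.8 kcal/mol. Its class, 343 steps computed alike, has a median of -2.2 kcal/mol for that change, with eight of ten from -3.1 kcal/mol to -0.5 kcal/mol: this step lies inside that span. For a next step computed alike expect the barrier at ωB97M-V/def2-TZVP within 1.7 kcal/mol of its barrier at M06-2X/def2-TZVP plus the class's median: the sum lay that near in eight of ten or more of the steps counted. This step itself: 63.7 kcal/mol at M06-2X/def2-TZVP against 61.9 kcal/mol at ωB97M-V/def2-TZVP, 1.8 kcal/mol apart; with the median added 61.5 kcal/mol, 0.4 kcal/mol apart: within the allowance. The 343 steps counted include this step.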